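What can be read off the structures as drawn? The reactant `CN1C[C:2](C)=[C:5](O)[N:3]=[CH:6]1` is a six-membered ring. C2 bears a methyl group and is joined to a ring methylene. C5 bears a hydroxyl group. C6 bears one hydrogen and sits between N3 and the ring nitrogen that carries a methyl group. C2 is drawn with a double bond to C5, N3 with a double bond to C6, and a single bond links C5 to N3.

Which bonds must change to reach `CN1C[C:2]2(C)[CH:6]1[N:3]=[C:5]2O`? C2-C6 forms across the ring. C5-C2 drops to a single bond, C5-N3 rises to a double bond, and C6-N3 drops to a single bond. The four reacting atoms make up a four-membered ring in the product, and a second four-membered ring shares the new bond with it.

What would one expect from this alone? The forecaster reasoned that the two fused small rings make the product costly. It reasoned that the transition state should therefore lie close to the product. The forecaster argued that the two ends of the four-atom unit could only close in the sense that is disfavoured for a thermal closure of this kind. It thought the hydroxyl group and the neighbouring amine nitrogen might ease matters somewhat. The forecaster concluded that the closure would pass through no intermediate, and that the barrier would stand above what ring closures of this family usually cost.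

Some conventions are needed for following the path. For the energies, the level is B3LYP-D3(BJ)/def2-SVP in the gas phase and the energies are given in electronic energy, unless something else is named; a barrier is counted from the minimum at the reactant end of the path. For the bonding, the charges are IAO charges and the bond orders are of Wiberg's kind, in the IAO basis.

Where does the top of the path lie, and how does the new bond stand there? The thing to look at is the distance between the methyl-bearing carbon and the carbon next to the amine nitrogen: 29% into the stretch of the path in which the bonds change, the electronic energy at B3LYP-D3(BJ)/def2-SVP in the gas phase stands at 66.1 kcal/mol above the minimum at the reactant end of the path; C2-C6 is 2.09 Å long (bond order 0.48). As for the place of the saddle point, the transition state comes at 29% of the stretch of the path in which the bonds change.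

How high is the climb? The calculation gives a barrier of 66.1 kcal/mol in electronic energy above the minimum at the reactant end of the path at B3LYP-D3(BJ)/def2-SVP in the gas phase. Beside it, on the same geometry, stands a barrier of 62.1 kcal/mol in electronic energy above the minimum at the reactant end of the path at ωB97M-V/def2-TZVP//B3LYP-D3(BJ)/def2-SVP in the gas phase. On the height: the blind forecast of 60.0 kcal/mol for the barrier in electronic energy above the minimum at the reactant end of the path at B3LYP-D3(BJ)/def2-SVP in the gas phase came out 6.1 kcal/mol too low.

How does that place on the path count when all four bond changes are weighed? On the position: the blind forecast that the transition state would be late does not hold: judged by how far the bond changes have come, the transition state is central.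

What remains to look at is the product end, where the four-membered ring is closing: 97% into the stretch of the path in which the bonds change, the electronic energy at B3LYP-D3(BJ)/def2-SVP in the gas phase stands at 52.9 kcal/mol above the minimum at the reactant end of the path; C2-C6 is 1.63 Å long (bond order 0.89).

Does anything interrupt the way between these points? On the shape of the path: the blind forecast that the path would run in one stage holds: the path runs in one stage.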